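The starting molecule is drawn as `CO[C@H](O)C(C)(C)C#N`, or, with labels on the atoms that take part, `C[O:8][C@H:7](O)[C:4](C)(C)[C:2]#N`. Two neighbouring saturated carbons carry everything of interest. C7 bears a hydrogen, a hydroxyl group and the methoxy oxygen O8. C4 bears two methyl groups and the cyano carbon C2. The methoxy group and the cyano group sit on adjacent carbons, one on each. What the opening step changes can be put compactly: in step 1 C7-C2 and C4-O8 form and C4-C2 and C7-O8 break. Read against the drawing, this is an exchange of places. Each of the two groups gives up the carbon that holds it in the reactant and is bonded to the neighbouring carbon in the product. The methyl groups, the hydroxyl group and the carbon-nitrogen triple bond are drawn alike on both sides. What is available for each step is three pictures, namely reactant, saddle point and product, and this discussion claims nothing for what lies between them.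

The four reacting atoms, C2, C4, C7 and O8, form a ring of four atoms at the saddle point. How far apart do they stand there? The optimised geometry has C4-C2 at 2.49 Å and C7-O8 at 1.78 Å and C7-C2 at 2.45 Å and C4-O8 at 1.86 Å at the saddle point of step 1. Beside the distances stand bond orders and charges; by bond order is meant the Wiberg bond order in the IAO basis, by charge the IAO charge, at B3LYP-D3(BJ)/def2-SVP on the data set's geometries. How much bonding does each of the four contacts hold in this picture? The cyano carbon has two contacts, C4-C2 with a bond order of 0.15 at the saddle point of step 1 and C7-C2 with a bond order of 0.14. The methoxy oxygen likewise has two, C7-O8 with a bond order of 0.47 and C4-O8 with a bond order of 0.44. The two atoms that change places carry a charge of -0.36 e on C2 and a charge of -0.42 e on O8. The two carbons that hold them carry a charge of 0.28 e on C7 and a charge of 0.27 e on C4. How is a cyano group with these two bond orders and this charge best described?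

The product of this step is `COC(C)(C)[C@H](O)C#N`, with labels `C[O:8][C:4](C)(C)[C@H:7](O)[C:2]#N`. In it O8 is bonded to C4, which keeps its two methyl groups, and C2 is bonded to C7, which keeps its hydrogen and its hydroxyl group. The cyano group stands on the hydroxyl-bearing carbon, and the methoxy group stands on the carbon with the two methyl groups.

Our convention, and no finding, settles which of several like atoms carries a label into the next step; apart from that an atom keeps its label through the whole chain.

The second step has this molecule as its reactant, and the drawing places O8 on C4 and C2 on C7, again on adjacent carbons. In step 2 O8-C2 forms and C7-C2 and C4-O8 break. The product side holds two molecules, `CC(C)=CO` and `COC#N`, with labels `C[C:4](C)=[CH:7]O` and `C[O:8][C:2]#N`. In the methoxy-bearing product O8 is bonded directly to the cyano carbon C2, and the methyl carbon, O8, C2 and the nitrogen form an unbranched chain. In its partner C4 keeps its two methyl groups, and C7 keeps its hydrogen and its hydroxyl group. Between the reactant and the products of this step C4-C7 rises to a double bond.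

Here too the reacting atoms form a ring of four atoms at the saddle point. The computed distances are O8-C2 at 1.51 Å and C7-C2 at 1.58 Å and C4-O8 at 2.02 Å at the saddle point of step 2. How much bonding does each contact hold in this second picture? The cyano carbon has two contacts, O8-C2 with a bond order of 0.71 and C7-C2 with a bond order of 0.81. The remaining pair is C4-O8 with a bond order of 0.36 and C4-C7 with a bond order of 1.07. The cyano carbon and the methoxy oxygen carry a charge of 0.20 e on C2 and a charge of -0.36 e on O8. The two carbons of the future enol carry a charge of 0.04 e on C7 and a charge of 0.24 e on C4.

The chain as a whole may now be set beside its opening structure. From the first structure to the last, by the labels: O8-C2 is there at the end and was not at the start; C4-C2 and C7-O8 were there at the start and are not at the end; C7-C2 and C4-O8 form and break again on the way. Two matters remain open. Is there, for either step, a saddle point of another shape than the four-atom ring? Do the two entries belong to one road at all?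

The structures say which bonds change. How high the saddle points stand is a matter for the energies.

A barrier counts from the side before its step, each molecule optimised on its own; all energies are electronic energies, without zero-point or thermal corrections, at B3LYP-D3/TZVP in the gas phase. Energies: the RGD1 data set's own, at B3LYP-D3/TZVP; bond orders and charges: ours, at B3LYP-D3(BJ)/def2-SVP on its geometries; the set tied each saddle point to its reaction by a trained classifier and reports no path followed from any of them at a DFT level. The data set lists step 1 in the opposite direction: there the side told here as the reactant is listed as the product, and the barrier told here is counted from the data set's own energies of the saddle point and of that side.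

The data set computed each step by itself, as a separate entry. Laying them end to end is our doing: one entry's product is the next entry's reactant, and its energies in the two entries agree within 0.05 kcal/mol. Nothing in the numbers says that a molecule would take this road. Step by step, in kcal/mol from the starting molecule, a minus sign for below: barrier 88.0, saddle point 88.0, product 10.8; barrier 60.8, saddle point 71.6, products 35.0.

As to the last side, this chain ends 35.0 kcal/mol above the starting molecule. As to the top of the profile, the highest point of this chain is the saddle point of step 1, 88.0 kcal/mol above the starting molecule. For the second step, the product of step 1 lies 10.8 kcal/mol above the starting molecule; step 2's barrier is 60.8 kcal/mol; so its saddle point lies 71.6 kcal/mol above the starting molecule. Finally, judged by electronic energy, step 1 is the slowest step of this chain: its barrier, 88.0 kcal/mol, is the largest, and it is also the largest rise to any later saddle point.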